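Notes to self on the ethynyl shift, starting from what the drawing shows. The reactant is `C#[C:8][C:4](O)(C=C)[C-:6]=[NH2+:3]`. C4 is a carbon with four different neighbours: a hydroxyl group, a vinyl group, the alkyne carbon C8 and the carbon C6. C6 carries a formal negative charge and is drawn with a double bond to N3, which holds two hydrogens and the formal positive charge. C8 is the inner carbon of a terminal ethynyl group, and its only link to the rest of the skeleton is through C4.

The product is `C#[C:8]/[C:6]([NH2:3])=[C:4](\O)C=C`. Here the ethynyl group sits on C6, N3 is a plain amino group, and the hydroxyl and vinyl groups are still on C4. Reading the two drawings against each other: C6-C8 forms and C4-C8 breaks. C6-N3 drops to a single bond, and C4-C6 rises to a double bond. The formal charges are gone in the product. The atoms C4, C6 and C8 are the ones that trade bonds, and they make a ring of three atoms at the transition state, with C8 bridging its old and its new partner.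

Questions to carry along the path. How high is the barrier? Where in the stretch of bond change does the transition state lie? Do C6-C8 and C4-C8 change together or one after the other?

Conventions, once, so I do not have to look them up again: the level is B3LYP-D3(BJ)/def2-SVP in the gas phase and the energies are given in electronic energy, unless something else is named; a barrier is counted from the minimum at the reactant end of the path. Also, by bond order is meant the Wiberg bond order in the IAO basis, by charge the IAO charge.

Now the walk from the reactant end. The thing to look at near the start of the stretch is where C8 stands relative to its two carbon partners, and what the energy is there. In the calculation, at 4% of the stretch of the path in which the bonds change the electronic energy at B3LYP-D3(BJ)/def2-SVP in the gas phase is 10.2 kcal/mol above the minimum at the reactant end of the path, with C6-C8 at 2.10 Å (bond order 0.11), C4-C8 at 1.49 Å (0.94).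

Next, the top of the path. For its position, the transition state comes at 46% of the stretch of the path in which the bonds change. The energy of that top appears as a barrier in electronic energy above the minimum at the reactant end of the path at B3LYP-D3(BJ)/def2-SVP in the gas phase that comes to 26.1 kcal/mol. Single-point energies on the same geometries yield a barrier in electronic energy above the minimum at the reactant end of the path at ωB97M-V/def2-TZVP//B3LYP-D3(BJ)/def2-SVP in the gas phase that comes to 31.9 kcal/mol.

Past the top, the same two distances are again what to watch, now on the product side: how is C8 held by C6, and what remains between C8 and C4? The computed path shows that at 77% of the stretch of the path in which the bonds change the electronic energy at B3LYP-D3(BJ)/def2-SVP in the gas phase is 16.8 kcal/mol above the minimum at the reactant end of the path, with C6-C8 at 1.46 Å (bond order 1.02), C4-C8 at 1.86 Å (0.30).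

That leaves the question of sequence for the two bonds to C8. As for that, along the path C6-C8 changes before C4-C8.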